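`O[N:4]1[CH:3]=N[CH2:9][CH:2]1O`

Reading the drawing for my notes: a hydroxyl group sits on N4 and another on its ring neighbour C2, while C3, the other ring neighbour of N4, carries one hydrogen and a double bond to the unlabelled ring nitrogen: `O[N:4]1[CH:3]=N[CH2:9][CH:2]1O>>O/[N:4]=[CH:2]\O.N1=[CH:3][CH2:9]1`. This step is classed by the bonds that change in it: a carbon-carbon bond forms, a carbon-carbon bond breaks, a carbon-nitrogen bond breaks and a carbon-nitrogen single bond becomes a double bond; the other members are steps that start from one molecule, taken from two public data sets and computed anew, that share this pattern. Of a structure only the changing bonds, and which of them have an atom in common, decide on membership; 10 non-hydrogen atoms is the largest member's size. The reactant is a single molecule, a five-membered ring made of N4, C3, the unlabelled nitrogen, C9 and C2. C9 is a methylene carbon between that nitrogen and C2, and C2 bears one hydrogen beside its hydroxyl group. One molecule goes in and two come out. Both ring bonds flanking C2-N4 are cut: C2-C9 breaks and N4-C3 breaks. That leaves a two-atom fragment and a three-atom fragment. In the three-atom fragment C9-C3 forms, and in the two-atom fragment C2-N4 rises to a double bond. New on one side is `[CH:3]1=N[CH2:9]1`, a three-membered ring of C3, C9 and the nitrogen, where C3 now bears its hydrogen, the double bond to nitrogen and the bond to C9. New on the other side is the open chain `O/[CH:2]=[N:4]\O`, where N4 bears only its hydroxyl group beside the double bond and C2 bears its hydrogen and hydroxyl group. Electronic energies in the gas phase, barriers from the minimum at the reactant end of the path; both levels on geometries from B3LYP-D3(BJ)/def2-SVP. Between B3LYP/def2-SVP and B3LYP-D3(BJ)/def2-SVP this step's barrier moves by -0.5 kcal/mol: from 97.2 kcal/mol to 96.7 kcal/mol. That move has a median of -0.6 kcal/mol in its class (162 steps computed alike) and runs from -1.7 kcal/mol to +0.2 kcal/mol in eight of ten: this step lies inside that span. The class's median move, -0.6 kcal/mol, is smaller than the allowance, so it is the allowance that counts; take the barrier at B3LYP/def2-SVP of a next step computed alike and add the median of its class; the barrier at B3LYP-D3(BJ)/def2-SVP should lie within 1.1 kcal/mol of that: in the class itself that held for eight of ten or more of the steps. This step's own barriers, 97.2 kcal/mol at B3LYP/def2-SVP and 96.7 kcal/mol at B3LYP-D3(BJ)/def2-SVP, differ by 0.5 kcal/mol; once the median is added the distance is 0.1 kcal/mol (the sum: 96.6 kcal/mol): within the allowance. The 162 steps counted include this step.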